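I start at the reactant end of the path, with every bond still as drawn: `C[C@H:2]1[CH2:5][C:3](c2ccncc2)=[N:4]1>>C/[CH:2]=[N:4]\[C:3](c1ccncc1)=[CH2:5]`. The step drawn here, read from left to right, is a four-electron ring opening of a 1-azetine.

I read the left side. The drawn reactant holds a four-membered ring. Going round it, I meet C2, C5, C3 and N4, and then C2 again. C2 carries a methyl group and one hydrogen, and it is the stereocentre. C5 is a plain methylene. C3 carries a pyridine ring and is joined to N4 by a double bond. N4 carries nothing besides its two ring neighbours.

Now the right side. The chain runs from the methyl group through C2 to N4, on to C3, and ends at C5. The ring is gone. The pyridine ring stays on C3. The methyl group stays on C2.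

I list the changes. Four bonds change, and only one of them breaks. C5-C2 breaks. C5-C3 rises to a double bond. N4-C2 rises to a double bond. C3-N4 drops to a single bond.

That leaves me with open questions. How long is C5-C2 on the way up? Where along the path does the transition state lie? How high is it? Does the path stop anywhere? Where does the product end stand relative to the reactant end?

I need the terms fixed before any number. Barriers are counted from the minimum at the reactant end of the path; unless something else is named they are given in electronic energy, in the gas phase, at B3LYP-D3(BJ)/def2-SVP. Also, bond orders are Wiberg bond orders in the IAO basis and charges are IAO charges.

I take the breaking bond as my gauge: C5-C2, the ring bond between the methylene and the carbon bearing the methyl group. On the climb I look at that bond alone. At 23% of the stretch of the path in which the bonds change the electronic energy at B3LYP-D3(BJ)/def2-SVP in the gas phase is 30.0 kcal/mol above the minimum at the reactant end of the path, with C5-C2 at 1.96 Å (bond order 0.81).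

Next I go to the top of the climb. Where does it stand? The transition state lies at 45% of the stretch of the path in which the bonds change. Judged by how far the bond changes have come, the transition state is central.

Then the height. The climb comes out as a barrier of 38.1 kcal/mol in electronic energy above the minimum at the reactant end of the path at B3LYP-D3(BJ)/def2-SVP in the gas phase. Beside it stands a barrier of 41.5 kcal/mol in electronic energy above the minimum at the reactant end of the path at ωB97M-V/def2-TZVP//B3LYP-D3(BJ)/def2-SVP in the gas phase.

I stay with the breaking bond. At what point of the stretch is its change at the midpoint? C5-C2 reaches half of its change at 47% of the stretch of the path in which the bonds change.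

Is there a stop anywhere along the way? The path has a single stage.

One more look at C5-C2, now on the other side of the top. At 74% of the stretch of the path in which the bonds change the electronic energy at B3LYP-D3(BJ)/def2-SVP in the gas phase is 27.1 kcal/mol above the minimum at the reactant end of the path, with C5-C2 at 2.40 Å (bond order 0.20). At 74% of that stretch the path is not yet at its end: the energy there lies 30.4 kcal/mol above the minimum at the product end of the path. The step has a -3.3 kcal/mol reaction energy in electronic energy between the minima at the two ends of the path at B3LYP-D3(BJ)/def2-SVP in the gas phase.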